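The question is which bonds change in the step `C[C:3]#[CH:4].CC[S:1][OH:7]>>CC[S@@:1](/[CH:4]=[CH:3]/C)=[O:7]`, and how its computed barrier stands within its class. The alkyne carries a methyl group on C3 and a hydrogen on C4, its terminal carbon; the sulfenic acid carries an ethyl group on S1, and O7 bears H7. The step drawn here, read from left to right, is a syn addition of a sulfenic acid to an alkyne over five centres, giving the vinyl sulfoxide. Two bonds form and one breaks: H7 passes from O7 to C3, with O7-H7 breaking and C3-H7 forming, and C4-S1 forms between the terminal carbon and the sulfur. C3-C4 is a triple bond in the alkyne and a double bond in the product, where C3 holds the methyl group and the former H7, and C4 holds S1 and its own hydrogen. The sulfur-oxygen bond is drawn single in the acid and double in the sulfoxide, whose sulfur S1 is drawn as a stereocentre.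

Each barrier stands above the separated molecules; every barrier here is an electronic energy at B3LYP-D3(BJ)/def2-SVP; the geometries are those optimised in the gas phase, and a solvent model enters by single-point energies on them. In the gas phase this step's barrier is 11.5 kcal/mol; in a conductor-like polarizable continuum model of toluene it is 13.5 kcal/mol; the shift with the change of medium is +2.0 kcal/mol. With 338 steps of this class counted, a median shift of +1.8 kcal/mol is found, and a span of +1.4 kcal/mol to +2.1 kcal/mol for eight of ten; this step belongs to those counted and lies within that span. Turning to a further step of this class, add 1.8 kcal/mol to its barrier in the gas phase to estimate the one in the conductor-like model of toluene, plus or minus 0.4 kcal/mol, the farthest that the span runs from its median; no error of a continuum model is in that margin, only the spread of the shift. Worked through for this step, 11.5 kcal/mol plus 1.8 kcal/mol equals 13.3 kcal/mol, beside 13.5 kcal/mol computed in the conductor-like model of toluene, and that leaves 0.2 kcal/mol, inside the margin; had nothing been added, 2.0 kcal/mol would lie between the two.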